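`N#CC/[CH:2]=[S+:3]/[O-:8].COC(=O)C[C:4]#[CH:6]`

Let us start with the ring of five atoms on the board, C2, S3, O8, C6 and C4, the atoms in which the bonds change. The step as drawn is `N#CC/[CH:2]=[S+:3]/[O-:8].COC(=O)C[C:4]#[CH:6]>>COC(=O)C[C:4]1=[CH:6][O:8][S:3][C@@H:2]1CC#N`. The step drawn here, read from left to right, is a 1,3-dipolar cycloaddition of a sulfine (a thiocarbonyl oxide) to an alkyne. This sulfine has two forms, and this step starts from the one with the larger group on carbon across from the oxygen; its barrier and reaction energy count from that form alone. To name the players, partner A is `N#CC/[CH:2]=[S+:3]/[O-:8]`, which bears C2, S3 and O8, and partner B is `[CH:6]#[C:4]CC(=O)OC`, which bears C4 and C6.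

Let us read the drawing slowly. On the left, C2 is doubly bonded to S3 and carries one hydrogen and a methylene bearing the cyano group. S3 has a formal positive charge, and O8, attached to it, has a formal negative charge. In the other molecule, C4 and C6 share a triple bond; C6 ends the chain with its hydrogen, and C4 carries the methylene leading to the ester group. On the right, those formal charges are gone. Two bonds form: C2-C4 and O8-C6. The chain S3, O8, C6, C4, C2 then closes on itself, so a ring results. C2-S3 drops to a single bond, and C4-C6 stands as a double bond in the product.

Now our questions. How long are the new bonds at the saddle point? Has one of them come further than the other? Which partner gives electrons, and what does it cost to bend each one into shape?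

For the bookkeeping, charges are IAO charges and bond orders are Wiberg bond orders in the IAO basis, at B3LYP-D3(BJ)/def2-SVP. The optimised saddle point has C2-C4 at 2.34 Å and O8-C6 at 2.06 Å at the transition state. The product end of the path has C2-C4 measuring 1.52 Å at the product end of the path and O8-C6 measuring 1.35 Å. Turning to the bond orders, the bond order of C2-C4 at the transition state, 0.32, and that of O8-C6, 0.34, are about the same. C2-C4 and O8-C6 are about equally far along at the transition state, with a synchronicity of 0.98 at the transition state. In numbers of progress, the two forming bonds have made 31% of their change in bond order on average at the transition state. The transition state is early, and the path runs in one stage. What about the three bonds already on the board? At that same point we read a bond order of 1.36 for C2-S3 at the transition state, a bond order of 2.48 for C4-C6 and a bond order of 1.15 for S3-O8.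

Next, the electrons. Partner B has given up 0.04 e of charge at the transition state, and partner A has taken up 0.04 e of charge at the transition state. Let us look at O8 on its own. The path starts with O8 with a charge of -0.78 e at the reactant end of the path. The saddle point then has O8 with a charge of -0.67 e at the transition state.

Now we can turn to energies. Unless something else is named, barriers are counted from the separated molecules and given in free energy (harmonic, 1 M), in the gas phase, at ωB97M-V/def2-TZVP//B3LYP-D3(BJ)/def2-SVP. What does the bending cost? The electronic distortion energy of partner A at B3LYP-D3(BJ)/def2-SVP in the gas phase, 13.0 kcal/mol, and that of partner B, 12.5 kcal/mol, are about the same. Let us set that against the attraction between the bent partners: the 13.0 kcal/mol of electronic energy to distort partner A, the 12.5 kcal/mol of electronic energy to distort partner B and the electronic interaction energy of -18.2 kcal/mol between them add up to the barrier of 7.3 kcal/mol in electronic energy above the separated molecules at B3LYP-D3(BJ)/def2-SVP in the gas phase.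

How high is the whole climb on our chosen footing? The calculation gives a 32.3 kcal/mol barrier in free energy (harmonic, 1 M) above the separated molecules at ωB97M-V/def2-TZVP//B3LYP-D3(BJ)/def2-SVP in the gas phase. And where does the step end? The computed path closes with a reaction energy that comes to -41.2 kcal/mol in free energy (harmonic, 1 M) between the separate, relaxed molecules of the two sides at ωB97M-V/def2-TZVP//B3LYP-D3(BJ)/def2-SVP in the gas phase.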